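`C[SiH:2](C)[O:5]/[CH:4]=[CH:7]\[C:3](c1ccccc1)=[O:1]`

We have one bond to make, O1-Si2, and one to break, O5-Si2, and we write them over the whole reaction: `C[SiH:2](C)[O:5]/[CH:4]=[CH:7]\[C:3](c1ccccc1)=[O:1]>>C[SiH:2](C)[O:1]/[C:3](c1ccccc1)=[CH:7]\[CH:4]=[O:5]`. Let us read the left side atom by atom. Si2 carries two methyl groups and a hydrogen and is bonded to O5. O5 is bonded to C4, C4 is double-bonded to C7, C7 is joined to C3, and C3 bears the phenyl group and the carbonyl oxygen O1. On the right side the silicon is bonded to O1. The chain between the two oxygens has to answer to that move. C3-C7 rises to a double bond, and C4-O5 rises to a double bond. O1-C3 drops to a single bond, and C7-C4 drops to a single bond. The phenyl group stays on C3, and C4 keeps its hydrogen, now as an aldehyde carbon. Each side has a silicon-oxygen bond at one end of the chain and a carbon-oxygen double bond at the other. Counting O5, C4, C7, C3 and O1, we find five atoms in the chain, and the silicon travels from one end of it to the other.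

As drawn, from left to right, this step is a 1,5-shift of a silyl group between the two oxygens of a silyl enol ether of a 1,3-dicarbonyl compound.

We now have three questions on the board. How high is the saddle point between these two structures? From which point do we count that height? And how far does the number move when we keep the geometries and change the level?

Energies are given in electronic energy at ωB97M-V/def2-TZVP//B3LYP-D3(BJ)/def2-SVP in the gas phase, unless something else is named, and a barrier is counted from the reactant at its lowest located minimum. For this move of the silicon, the calculation has a barrier of 7.3 kcal/mol in electronic energy above the reactant at its lowest located minimum at ωB97M-V/def2-TZVP//B3LYP-D3(BJ)/def2-SVP in the gas phase.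

A second starting point is the minimum that the path itself reaches on the reactant side. Counted that way, the saddle point carries a barrier of 7.3 kcal/mol in electronic energy above the minimum at the reactant end of the path at ωB97M-V/def2-TZVP//B3LYP-D3(BJ)/def2-SVP in the gas phase.

Now we hold the geometries still and change the functional. With the saddle point and the minima on both sides kept as optimised at B3LYP-D3(BJ)/def2-SVP, the barrier in electronic energy above the reactant at its lowest located minimum in the gas phase comes to 7.7 kcal/mol at B3LYP-D3(BJ)/def2-SVP, 8.5 kcal/mol at M06-2X/def2-TZVP, 9.5 kcal/mol at ωB97X-D/6-311+G(d,p) and 7.3 kcal/mol at ωB97M-V/def2-TZVP.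

Next we set two of these against the level of the geometries. Going from B3LYP-D3(BJ)/def2-SVP to M06-2X/def2-TZVP//B3LYP-D3(BJ)/def2-SVP, in electronic energy in the gas phase, moves the barrier, counted from the reactant at its lowest located minimum, by 0.8 kcal/mol, which counts as about the same. Going from B3LYP-D3(BJ)/def2-SVP to ωB97X-D/6-311+G(d,p)//B3LYP-D3(BJ)/def2-SVP, in electronic energy in the gas phase, raises the barrier, counted from the reactant at its lowest located minimum, by 1.8 kcal/mol.

What remains is the product end of the path, with the silicon on O1. The step closes on a reaction energy of 0.2 kcal/mol in electronic energy between the minima at the two ends of the path at B3LYP-D3(BJ)/def2-SVP in the gas phase. The step also shows a reaction energy of 0.7 kcal/mol in electronic energy between the minima at the two ends of the path at ωB97M-V/def2-TZVP//B3LYP-D3(BJ)/def2-SVP in the gas phase.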